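What does the step `Fc1ccccc1[C:4]#[N+:9][S-:5].c1coc([C:2]#[CH:7])c1>>Fc1ccccc1-[c:4]1[n:9][s:5][cH:7][c:2]1-c1ccco1` do to its atoms, and what margin does a further step of its class need between two calculations?

C4 carries a phenyl ring whose fluorine stands on the ring carbon next to the point of attachment. N9 is bonded to C4 and bears a formal plus charge; S5, at the end of the chain of C4, N9 and S5, is bonded to N9 alone and bears a formal minus charge. In the second molecule, C2 carries a furan ring, attached through the ring carbon next to the furan oxygen, and C7, at the other end of the triple bond, carries one hydrogen.

As drawn, from left to right, this step is a 1,3-dipolar cycloaddition of a nitrile sulfide to an alkyne.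

The left side holds two separate molecules: the fluorophenyl nitrile sulfide and the furyl alkyne. The right side holds one neutral molecule, an isothiazole with a five-membered ring of C4, N9, S5, C7 and C2. Two bonds form. The new bond C4-C2 joins the nitrile sulfide carbon to the alkyne carbon that bears the furan ring, and the new bond S5-C7 joins the sulfur to the alkyne carbon that bears the hydrogen. The drawing marks no bond as broken. C4-N9 is drawn as a triple bond on the left and as a ring bond on the right, and so is C2-C7. The formal charges on N9 and S5 are gone on the right. In the product, the fluorophenyl group on C4 and the furan ring on C2 stand on adjacent ring atoms.

All energies are electronic energies in the gas phase; each reaction energy is taken between the separate, relaxed molecules of the two sides; the geometries come from B3LYP-D3(BJ)/def2-SVP and stay the same at both levels. For this step the calculation gives a reaction energy of -80.7 kcal/mol at M06-2X/def2-TZVP and of -87.9 kcal/mol at ωB97M-V/def2-TZVP: a shift of -7.2 kcal/mol. Among the 396 steps counted for this class, shifts run from -7.8 kcal/mol to -5.9 kcal/mol in eight cases of ten, with a median of -6.8 kcal/mol; this step is among those counted and lies inside that span. For a further step of this class, take 6.8 kcal/mol off its reaction energy at M06-2X/def2-TZVP to estimate the one at ωB97M-V/def2-TZVP, allowing 1.0 kcal/mol, that span's farthest reach from its median; the margin tells how well the one level can stand in for the other in this class, not how accurate either is. For this step the rule yields -80.7 kcal/mol less 6.8 kcal/mol, that is -87.5 kcal/mol; the calculation at ωB97M-V/def2-TZVP has -87.9 kcal/mol; the two values lie 0.4 kcal/mol apart, inside the margin.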